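Student: What happens to the barrier of `C1CC12[C@H]1C[N:4]1[CH2:5]2>>C1CC12[C@H]1C[NH+:4]1[CH-:5]2` between two kinds of calculation on the same geometries?

Tutor: N4-H5 has to be made and C5-H5 has to be broken. The bonds that change in this step: a hydrogen-nitrogen bond forms and a carbon-hydrogen bond breaks; the members of its class, steps that start from one molecule, drawn from two public data sets and recomputed here, share this pattern. For the class it counts which bonds change and which of them share an atom, nothing else in the molecule; no member has more than 9 non-hydrogen atoms. The reactant is a neutral fused bicycle of six carbons and one nitrogen, in which a three-membered ring and a four-membered ring share an edge between the nitrogen and a methine carbon. The three-membered ring closes through a methylene carbon placed between those two atoms. The four-membered ring runs from the nitrogen through a second methylene carbon to a quaternary carbon, then through the methine back to the nitrogen. That quaternary carbon is also a member of a cyclopropane, which makes it a spiro centre. The ring nitrogen is N4, with three bonds to carbon and no hydrogen. The methylene carbon bonded to the spiro centre is C5, and it carries H5 and one further hydrogen. N4 and C5 are directly bonded, so H5 passes between neighbouring atoms. In the product, N4 bears the former H5 and a formal positive charge, and C5 bears one hydrogen and a formal negative charge.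

Electronic energies in the gas phase, barriers from the minimum at the reactant end of the path; both levels on geometries from B3LYP-D3(BJ)/def2-SVP. From B3LYP/def2-SVP to B3LYP-D3(BJ)/def2-SVP this step's barrier goes from 86.9 kcal/mol to 86.8 kcal/mol: by -0.1 kcal/mol. For that change the class's median is -0.2 kcal/mol over 223 steps computed alike; eight of ten lie between -0.6 kcal/mol and +0.2 kcal/mol; this step lies inside that span. Between B3LYP/def2-SVP and B3LYP-D3(BJ)/def2-SVP the class's median move is small, -0.2 kcal/mol: on a next step of this class computed alike it is the allowance that counts: 0.4 kcal/mol around the barrier at B3LYP/def2-SVP with the median added, as in eight of ten or more of these steps. With nothing added this step's barriers at B3LYP/def2-SVP and at B3LYP-D3(BJ)/def2-SVP lie 0.1 kcal/mol apart; once the median is added the distance is 0.1 kcal/mol (the sum: 86.7 kcal/mol): within the allowance. This step belongs to the 223 steps counted.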